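The pentafluorophenyl member: `C[N+:2]([B-:7](F)(F)[CH2:6][C:4](c1c(F)c(F)c(F)c(F)c1F)=[CH2:9])=[CH2:3]>>C[N:2]([B:7](F)F)[CH2:3][CH2:9][C:4](c1c(F)c(F)c(F)c(F)c1F)=[CH2:6]`

The trifluoromethyl member: `C[N+:2]([B-:7](F)(F)[CH2:6][C:4](C(F)(F)F)=[CH2:9])=[CH2:3]>>C[N:2]([B:7](F)F)[CH2:3][CH2:9][C:4](C(F)(F)F)=[CH2:6]`

The two reactions shown share their class: either one, taken from left to right as drawn, is a transfer of the allyl group from boron to the imine carbon within the adduct of an allylborane with an imine, over a ring of six, giving an aminoborane.

One swap between the two drawings: the group on C4. The pentafluorophenyl member carries a pentafluorophenyl ring there, the trifluoromethyl member a trifluoromethyl group. Left-hand side, both members: a single molecule, with N2 joined to B7 and double-bonded to the methylene carbon C3, a formal plus charge on N2 and a formal minus charge on B7. B7 holds two fluorines and the methylene carbon C6; C6 is joined to C4, and C4 is double-bonded to the terminal methylene carbon C9. Right-hand side, again one molecule: N2 and B7 carry no formal charge, B7 has three bonds, and a chain runs from N2 through C3 and C9 to C4, with C6 as the terminal methylene carbon. Bond changes, the same in both members: C9-C3 is the new bond, and C6-B7 is lost. N2-C3 drops to a single bond, C9-C4 drops to a single bond, and C4-C6 rises to a double bond. Where the group stands: on C4 on both sides, so it is on an atom whose bonds change, and next to C9 and C6, one end each of the new bond and the lost one.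

Neither the kind of energy nor the medium changes: each number is an electronic reaction energy in the gas phase; which member has the lower, that is the more negative, reaction energy is said only for differences above 1.0 kcal/mol; for both members the reaction energy is taken between the reactant and the product, each at its lowest located minimum, right-hand side less left-hand side; structures are not part of the comparison: reactants and products are those optimised at B3LYP-D3(BJ)/def2-SVP for both levels.

Taken at B3LYP-D3(BJ)/def2-SVP, the reaction energy is -23.8 kcal/mol in the pentafluorophenyl member's case and -21.6 kcal/mol in the trifluoromethyl member's: the pentafluorophenyl member is lower in reaction energy by 2.2 kcal/mol.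

The pentafluorophenyl member has a reaction energy of -23.2 kcal/mol at ωB97M-V/def2-TZVP, the trifluoromethyl member one of -22.1 kcal/mol; the pentafluorophenyl member's reaction energy is the lower of the two, by 1.1 kcal/mol.

The difference, the trifluoromethyl member's reaction energy less the pentafluorophenyl member's, is what a formal exchange would cost or give: the trifluoromethyl member's reaction forwards together with the pentafluorophenyl member's backwards.

From B3LYP-D3(BJ)/def2-SVP to ωB97M-V/def2-TZVP, +0.6 kcal/mol is the shift of the pentafluorophenyl member's reaction energy and -0.5 kcal/mol that of the trifluoromethyl member's; the difference between the two changes by 1.1 kcal/mol, from +2.2 kcal/mol to +1.1 kcal/mol.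

From 134 reactions of this class 182 pairs were formed and counted: signs aside, the median is 0.6 kcal/mol for a reaction energy's shift and 0.6 kcal/mol for a difference's change, and 1.0 kcal/mol bounds the change in eight pairs out of ten; of 102 pairs with a lower member at B3LYP-D3(BJ)/def2-SVP, that member is still the lower at ωB97M-V/def2-TZVP in 89, the other one in none, and the call is too close in 13; this pair was itself counted for the class.

For one more pair from the class, no correction is applied: the difference at B3LYP-D3(BJ)/def2-SVP is taken over at ωB97M-V/def2-TZVP, and eight times out of ten that misses by 1.0 kcal/mol or less; in 89 of the 102 ranked pairs the lower member stays the same; in this class one reaction energy alone shifts no more than a difference changes: 0.6 kcal/mol against 0.6 kcal/mol in the median; agreement between the two settings is counted; the accuracy of either level is a separate matter.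

This pair: a change of 1.1 kcal/mol in the difference, outside the 1.0 kcal/mol that covers eight pairs in ten; the pentafluorophenyl member stays the lower member, at B3LYP-D3(BJ)/def2-SVP and at ωB97M-V/def2-TZVP.

How often such an estimate holds was counted on some computed cases of the class; for further cases it may hold less often.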